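Here are the bonds to make, straight from the drawing: `[CH:1]#[N+:2][S-:6].C[C:9]1=[CH:7]CCCC1=O>>C[C@@:9]12C(=O)CCC[C@@H:7]1[CH:1]=[N:2][S:6]2`. The step drawn here, read from left to right, is a 1,3-dipolar cycloaddition of a nitrile sulfide to an alkene. C1-C7 and S6-C9 are the two new bonds: the carbon end of the three-atom chain C1, N2, S6 joins C7, and the sulfur end joins C9. In the nitrile sulfide, C1 carries one hydrogen and a triple bond to N2, N2 has the formal positive charge and S6 the formal negative charge. The alkene partner is a cyclohexenone, a six-membered ring ketone. C9 is the alkene carbon attached to the ketone carbon, and it bears a methyl group; C7 is the other alkene carbon, with one hydrogen and a ring methylene on it. In the product, C7-C9 drops to a single bond, and C1-N2, drawn triple on the left, is drawn double on the right. Both formal charges are gone. The new five-membered ring runs C1, N2, S6, C9, C7 and shares C7-C9 with the six-membered ring. The product is drawn with a defined configuration at C7 and C9. The barriers told here are electronic energies, all at B3LYP-D3(BJ)/def2-SVP; every barrier is taken from the separated molecules; the structures are the gas-phase ones throughout, and a solvent model is laid on them in single-point calculations. The barrier of this step is 2.6 kcal/mol in the gas phase, 3.6 kcal/mol in a conductor-like polarizable continuum model of toluene; that makes a shift of +1.0 kcal/mol. In the class as counted, 570 steps, the shifts centre on a median of +1.4 kcal/mol, with eight of ten inside +0.9 kcal/mol to +2.3 kcal/mol; this step is one of the counted; it lies within that span. If a further step of this class is in question, the class's rule gives that step's barrier in the conductor-like model of toluene as the one in the gas phase plus 1.4 kcal/mol, in most cases within 0.9 kcal/mol, the farthest that the span runs from its median; the margin takes up the spread of the shift: how near a continuum model comes to a real solvent is another matter; more than half of the median shift is margin here (0.9 kcal/mol of 1.4 kcal/mol): the direction carries to a further step, the size much less so. For the step at hand, 2.6 kcal/mol plus 1.4 kcal/mol gives 4.0 kcal/mol, beside 3.6 kcal/mol computed in the conductor-like model of toluene; the two lie 0.4 kcal/mol apart, inside the margin; without the 1.4 kcal/mol of the rule the gap is 1.0 kcal/mol.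

How often such an estimate holds was counted on some computed cases of the class; for further cases it may hold less often.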